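`FC(F)[C:1]1=[CH:4][C:5](=[O:3])[C:7](=[O:8])[O:10]1`

What changes in the loss of carbon monoxide from this ring when the difluoromethyl group on C1 is replaced by a cyclobutyl group?

Start with the bonds, which you can read off the drawing. Two bonds have to break, O10-C7 and C7-C5, and C7 leaves with O8 as `[C-:7]#[O+:8]`. In the fragment left behind, O10-C1 rises to a double bond, C5-C4 rises to a double bond, and C4-C1 drops to a single bond.

Now place the change. The difluoromethyl reactant is `[O:3]=[C:5]1[CH:4]=[C:1](C(F)F)[O:10][C:7]1=[O:8]` and the cyclobutyl reactant is `[O:3]=[C:5]1[CH:4]=[C:1](C2CCC2)[O:10][C:7]1=[O:8]`. They differ in the group on C1 and in nothing else. C1 keeps all its neighbours in this step, but both of its ring bonds change order, and it is joined to O10, one end of a breaking bond. Two things are open, then. What does the swap do to the barrier? And what does it do to the bonds around C7 at the transition state?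

Take the barrier. What follows is electronic energy at ωB97M-V/def2-TZVP on geometries from B3LYP-D3(BJ)/def2-SVP in the gas phase wherever nothing else is named, with each barrier counted from the reactant at its lowest located minimum. The calculation finds that going from the difluoromethyl member to the cyclobutyl member raises the barrier in electronic energy above the reactant at its lowest located minimum at ωB97M-V/def2-TZVP//B3LYP-D3(BJ)/def2-SVP in the gas phase by 5.5 kcal/mol, from 24.6 kcal/mol to 30.1 kcal/mol.

Next, look at each transition state in turn. By bond order is meant the Wiberg bond order in the IAO basis, by charge the IAO charge, at B3LYP-D3(BJ)/def2-SVP. C7 carries both breaking bonds, and O10, the neighbour of C1, is the end of one of them. Which has come further, O10-C7 or C7-C5? In the calculation, at the transition state of the difluoromethyl member, O10-C7 is further along than C7-C5. Turning to the other group, at the transition state of the cyclobutyl member, C7-C5 is less advanced than O10-C7.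

What about the overall progress of those two bonds, and the charges at their outer ends? The two members are about the same in the mean share of their change in bond order that the two breaking bonds have made, the charge on O10 and the charge on C5, all at the transition state. And where does each saddle point stand on the path? The transition state is late in both members.

How evenly do the two breaking bonds move? The optimised structures show a synchronicity of 0.82 at the transition state of the difluoromethyl member, set against a synchronicity of 0.87 at the transition state of the cyclobutyl member.

Now C7 itself, the atom that departs. What charge does it hold? The charge on C7 at the transition state of the cyclobutyl member, 0.27 e, is more negative than that at the transition state of the difluoromethyl member, 0.30 e.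

Where does the step end? Once the products have separated, the reaction energy in electronic energy between the separate, relaxed molecules of the two sides at ωB97M-V/def2-TZVP//B3LYP-D3(BJ)/def2-SVP in the gas phase for the difluoromethyl member, 9.9 kcal/mol, is lower than that for the cyclobutyl member, 14.7 kcal/mol.

A closing look at the two barriers: the barrier in electronic energy above the reactant at its lowest located minimum at B3LYP-D3(BJ)/def2-SVP in the gas phase for the cyclobutyl member, 29.8 kcal/mol, is higher than that for the difluoromethyl member, 23.9 kcal/mol.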